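What did the forecaster have to work with? It had the drawn structures, the list of bonds that change, the method and the question. It had no energy, no length and no bond order from any calculation.

The structures themselves say a good deal. The reactant `C[C@@:7]1(O)[CH2:6][C@H:1]1O` is a three-membered carbon ring made of C1, C6 and C7. C7 bears a methyl group and a hydroxyl group, C1 bears a hydroxyl group, and C6 carries H6. In the product `C/[C:7](O)=[CH:6]/[CH2:1]O` the ring is gone. C7-C1 breaks, C6-H6 breaks, C1-H6 forms, and C7-C6 rises to a double bond. The hydrogen moves from one ring carbon to its neighbour while the bond opposite C6 opens, and the reacting atoms C1, H6, C6 and C7 form a ring of four atoms at the transition state.

How high should the barrier be? The forecaster reasoned that the ring bond would have to stretch a long way before the hydrogen could bridge the two carbons. It reasoned that the partial radical character on C7 and C1 would be only weakly stabilised. The hydroxyl and methyl groups on C7 were expected to help slightly, and the hydroxyl on C1 was expected to help less. The forecaster thought that the opening of the ring would pay back its energy mainly past the transition state, so the barrier should be a costly one. For the geometry, the forecaster pictured C7-C1 stretched well beyond a single bond but not yet parted. The hydrogen was expected to bridge C6 and C1 with an elongated contact to C1. With ring bond and hydrogen both pictured midway, the forecaster judged that the transition state would be central.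

What has to be known now? The geometry of the saddle point comes up as the opening question, beginning with the migrating hydrogen. The optimised structure has C1-H6 at 1.16 Å at the transition state, beside C6-H6 at 1.59 Å. On the new bond to hydrogen, the forecast of 1.45 Å for C1-H6 was 0.29 Å too long.

Where does the ring bond stand? It starts with C7-C1 at 1.51 Å at the reactant end of the path, and the saddle point shows C7-C1 at 1.58 Å at the transition state. The forecast of 2.05 Å for C7-C1 was 0.47 Å too long.

Lengths alone do not say how far each bond has changed, and for that a definition is needed: by bond order is meant the Wiberg bond order in the IAO basis, by charge the IAO charge, at B3LYP-D3(BJ)/def2-SVP. For the hydrogen's two bonds, C1-H6 has made 75% of its change in bond order at the transition state, and C6-H6 has made 78% of its change in bond order. For the ring bond, C7-C1 has made 11% of its change in bond order. Which motion carries the system over the top? The saddle point has a single imaginary frequency of 510i cm-1, and of the stretching of the three forming and breaking bonds in the imaginary mode, C6-H6 makes up 89%. As to the course of the whole step, the path runs in two stages through a single transition state, with no minimum between them, and along the path C7-C1 lags behind C6-H6.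

How does the structure place itself between the two ends? Over the set of bonds, the three forming and breaking bonds have made 55% of their change in bond order on average at the transition state. Regarding its position, the blind forecast that the transition state would be central holds: this is a central transition state.

The energy remains, and it needs its convention stated: what follows is electronic energy at ωB97M-V/def2-TZVP on geometries from B3LYP-D3(BJ)/def2-SVP in the gas phase wherever nothing else is named, with each barrier counted from the minimum at the reactant end of the path. Between the two ends the calculation finds a -9.4 kcal/mol reaction energy in electronic energy between the minima at the two ends of the path at ωB97M-V/def2-TZVP//B3LYP-D3(BJ)/def2-SVP in the gas phase. The climb to the saddle point comes out as a barrier in electronic energy above the minimum at the reactant end of the path at ωB97M-V/def2-TZVP//B3LYP-D3(BJ)/def2-SVP in the gas phase that comes to 66.8 kcal/mol. Against this number, the blind forecast of 58.0 kcal/mol for the barrier in electronic energy above the minimum at the reactant end of the path at ωB97M-V/def2-TZVP//B3LYP-D3(BJ)/def2-SVP in the gas phase was 8.8 kcal/mol too low.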